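Student: Take this ketene and this alkyne: what do the structures tell me about the step, and how far does its barrier depend on the kind of calculation?

Tutor: Read the groups at the reacting atoms off the reaction as drawn: `C[C:3](C)=[C:1]=O.CS[C:6]#[CH:7]>>CS[C:6]1=[CH:7][C:1](=O)[C:3]1(C)C`. The step drawn here, read from left to right, is a [2+2] cycloaddition of a ketene with an alkyne to a cyclobutenone.

In the ketene, C3 carries two methyl groups and a double bond to C1. C1 has no substituent of its own: it has that double bond to C3 and a second double bond to the oxygen atom. In the alkyne, C6 and C7 are joined by a triple bond. C6 carries a sulfur atom, and that sulfur carries a methyl group. C7 carries one hydrogen atom.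

Now pair the atoms. Two bonds form. C3 joins C6, the alkyne carbon with the sulfur on it, and C3-C6 is a new bond. C1 joins C7, the alkyne carbon with the hydrogen on it, and C1-C7 is a new bond. The carbon with two methyl groups therefore meets the carbon bearing sulfur, and the carbon bearing oxygen meets the carbon bearing hydrogen. Two existing bonds change their order: C3-C1 drops to a single bond, and C7-C6 drops to a double bond. The carbon-oxygen bond of the ketene is drawn double on both sides.

The product has a new ring of four carbon atoms. C1 is its carbonyl carbon, C3 has four carbon neighbours, two of them methyl groups, C6 keeps the sulfur, and C7 keeps its hydrogen.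

On geometries from B3LYP-D3(BJ)/def2-SVP throughout: electronic energies in the gas phase, with barriers from the separated molecules. Between B3LYP-D3(BJ)/def2-SVP and ωB97M-V/def2-TZVP this step's barrier moves by +6.6 kcal/mol: from 13.1 kcal/mol to 19.7 kcal/mol. The 70 steps of its class computed alike show +6.7 kcal/mol in the median for that change, eight of ten between +5.8 kcal/mol and +8.1 kcal/mol: this step lies inside that span. A next step of this class computed alike: its barrier at B3LYP-D3(BJ)/def2-SVP plus the class's median, give or take 1.4 kcal/mol, is what to expect at ωB97M-V/def2-TZVP: it held in eight of ten or more of these steps. For this step too the sum came within the allowance: 19.8 kcal/mol, 0.1 kcal/mol from its barrier at ωB97M-V/def2-TZVP; without the median added the miss is 6.6 kcal/mol; this step is one of the 70 steps counted.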